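The nitrone `CC/[CH:9]=[N+:3](/C)[O-:2]` carries an ethyl group and a hydrogen on C9 and a methyl group on N3, with a formal positive charge on N3 and a formal negative charge on O2. The alkene partner `O=C1OC[CH:1]=[CH:7]1` is a ring of five atoms. In it, C7 is bonded to the carbonyl carbon of the ester group, and C1 is bonded to the methylene carbon that leads to the ring oxygen. However the partners meet, two bonds form, one from C9 and one from O2. C7-C1 drops to a single bond, C9-N3 drops to a single bond, and a new ring of five atoms closes.

The fork lies in the pairing of the ends and in the arrangement. Along path 1 and path 2, C9-C7 forms and O2-C1 forms. Along path 3 and path 4, C9-C1 forms and O2-C7 forms. Path 1 and path 3 are endo; path 2 and path 4 are exo. The products are `CC[C@@H]1[C@H]2C(=O)OC[C@H]2ON1C` for path 1, `CC[C@@H]1[C@@H]2C(=O)OC[C@@H]2ON1C` for path 2, `CC[C@H]1[C@@H]2COC(=O)[C@@H]2ON1C` for path 3 and `CC[C@@H]1[C@@H]2COC(=O)[C@@H]2ON1C` for path 4.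

The forecaster reasoned that the ester group would make C1 the electrophilic site of the alkene and that O2 would be the nucleophilic end of the dipole. The forecaster expected that C9 would pair well with the ester-bearing C7. The forecaster reasoned that the pairing of path 1 and path 2 should be the better matched one and that the other pairing should lie above it. The forecaster argued that the exo arrangement should lie below the endo arrangement within each pairing. The forecaster expected that the barriers would rise in the order path 2, path 1, path 4, path 3.

Unless the sentence names something else, read every energy as electronic energy at ωB97M-V/def2-TZVP on geometries from B3LYP-D3(BJ)/def2-SVP in the gas phase and every barrier as measured from the separated molecules. The blind forecast that the barriers would rise in the order path 2, path 1, path 4 and path 3 does not hold: in rising order of the barrier in electronic energy above the separated molecules at ωB97M-V/def2-TZVP//B3LYP-D3(BJ)/def2-SVP in the gas phase: path 2, 8.6 kcal/mol; path 1, 9.9 kcal/mol; path 3, 14.7 kcal/mol; path 4, 16.5 kcal/mol.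

Each path passes through one saddle point on the way to its ring. The charges are IAO charges and the bond orders are of Wiberg's kind, in the IAO basis, at B3LYP-D3(BJ)/def2-SVP. The transition state is central in all four paths. In path 2, C9-C7 stands at 38% of its change in bond order at the transition state of path 2, and O2-C1 stands at 45% of its change in bond order. In path 3, C9-C1 stands at 49% of its change in bond order at the transition state of path 3, and O2-C7 stands at 32% of its change in bond order. For that path, at the transition state of path 3, O2-C7 is less advanced than C9-C1. In path 4, C9-C1 stands at 47% of its change in bond order at the transition state of path 4, and O2-C7 stands at 36% of its change in bond order. In path 1, C9-C7 stands at 39% of its change in bond order at the transition state of path 1, and O2-C1 stands at 46% of its change in bond order.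

For the two paths that share C9-C7 and O2-C1, path 2 is favoured over path 1, of the paths computed. The gap between them is plain: the barrier in electronic energy above the separated molecules at ωB97M-V/def2-TZVP//B3LYP-D3(BJ)/def2-SVP in the gas phase of path 2 lies 1.3 kcal/mol below that of path 1. Beside path 3, the barrier in electronic energy above the separated molecules at ωB97M-V/def2-TZVP//B3LYP-D3(BJ)/def2-SVP in the gas phase of path 2 lies 6.1 kcal/mol below that of path 3. Beside path 4, the barrier in electronic energy above the separated molecules at ωB97M-V/def2-TZVP//B3LYP-D3(BJ)/def2-SVP in the gas phase of path 2 lies 7.9 kcal/mol below that of path 4.

Next come the charges on O2 and on the alkene carbons. Path 2 shows O2 with a charge of -0.42 e at the transition state of path 2, C7 with a charge of -0.28 e and C1 with a charge of -0.06 e. Path 3 shows O2 with a charge of -0.40 e at the transition state of path 3, C1 with a charge of -0.17 e and C7 with a charge of -0.17 e. The remaining atom of the new ring to look at is the dipole's carbon: in rising order of the charge on C9 at the transition state: path 3, -0.03 e, and path 4, -0.03 e, about the same; path 1, 0.00 e, and path 2, 0.00 e, about the same.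

Does the charge on C9 at the transition state go along with the barrier here?

Among the four paths, in every pair that differs in both, the lower barrier in electronic energy above the separated molecules at ωB97M-V/def2-TZVP//B3LYP-D3(BJ)/def2-SVP in the gas phase goes with the more positive charge on C9 at the transition state; in two further pairs the barrier differs though that charge does not.

Now the reaction energies. Path 2 has a reaction energy on path 2 of -32.4 kcal/mol in electronic energy between the separate, relaxed molecules of the two sides at ωB97M-V/def2-TZVP//B3LYP-D3(BJ)/def2-SVP in the gas phase. Path 3 has a reaction energy on path 3 of -26.2 kcal/mol in electronic energy between the separate, relaxed molecules of the two sides at ωB97M-V/def2-TZVP//B3LYP-D3(BJ)/def2-SVP in the gas phase. Path 4 has a reaction energy on path 4 of -27.2 kcal/mol in electronic energy between the separate, relaxed molecules of the two sides at ωB97M-V/def2-TZVP//B3LYP-D3(BJ)/def2-SVP in the gas phase. Path 1 has a reaction energy on path 1 of -31.3 kcal/mol in electronic energy between the separate, relaxed molecules of the two sides at ωB97M-V/def2-TZVP//B3LYP-D3(BJ)/def2-SVP in the gas phase.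

Does the reaction energy go along with the barrier here?

Among the four paths, in every pair that differs in both, the lower barrier in electronic energy above the separated molecules at ωB97M-V/def2-TZVP//B3LYP-D3(BJ)/def2-SVP in the gas phase goes with the lower reaction energy between the separate, relaxed molecules of the two sides; in one further pair the barrier differs though the reaction energy does not.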